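Question: how high is the barrier for the ring closure between `[CH2-][N+]#CC(C)(C)C` and `N#CC#CC#N`, and how does the number depend on how it is quoted?

Start from the structures as drawn. In `CC(C)(C)[C:5]#[N+:1][CH2-:3]`, C5 carries a tert-butyl group and is triply bonded to the cationic N1, which in turn holds the anionic methylene C3. In `N#C[C:9]#[C:2]C#N`, each of the alkyne carbons C9 and C2 bears a cyano group. To reach `CC(C)(C)[C:5]1=[N:1][CH2:3][C:2](C#N)=[C:9]1C#N`, C5-C9 forms and C3-C2 forms. The reacting atoms make a ring of five atoms at the saddle point. In the product the formal charges are gone and C3 is a saturated methylene.

The forecaster reasoned that a high filled orbital of the ylide would meet a very low empty orbital of the alkyne. It reasoned that the two cyano groups should pull that empty orbital down. The tert-butyl group was expected to cost next to nothing, since the forecaster thought the alkyne slender. Bending both partners should also be cheap in the forecaster's view, so a very small climb was expected. For the reaction energy the forecaster argued that two strong carbon-carbon bonds would replace one pi bond and a charge-separated system, so that a strongly negative value should result.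

Now the convention: barriers are counted from the complex of the two partners; unless something else is named they are given in electronic energy, in the gas phase, at ωB97M-V/def2-TZVP//B3LYP-D3(BJ)/def2-SVP. The calculation finds a 0.5 kcal/mol barrier in electronic energy above the complex of the two partners at ωB97M-V/def2-TZVP//B3LYP-D3(BJ)/def2-SVP in the gas phase. On this height, the blind forecast of 4.0 kcal/mol for the barrier in electronic energy above the complex of the two partners at ωB97M-V/def2-TZVP//B3LYP-D3(BJ)/def2-SVP in the gas phase was 3.5 kcal/mol too high. Across the whole path the computed structures give a -97.2 kcal/mol reaction energy in electronic energy between the minima at the two ends of the path at ωB97M-V/def2-TZVP//B3LYP-D3(BJ)/def2-SVP in the gas phase. The blind forecast of -86.0 kcal/mol for the reaction energy in electronic energy between the minima at the two ends of the path at ωB97M-V/def2-TZVP//B3LYP-D3(BJ)/def2-SVP in the gas phase was 11.2 kcal/mol too high.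

What remains is the level of theory: keeping the structures of the saddle point and of the minima on both sides as B3LYP-D3(BJ)/def2-SVP gave them, the barrier in electronic energy above the complex of the two partners in the gas phase is 0.7 kcal/mol at B3LYP-D3(BJ)/def2-SVP, 1.1 kcal/mol at B3LYP/6-31G(d), 0.4 kcal/mol at M06-2X/6-31G(d), 0.9 kcal/mol at ωB97X-D/6-311+G(d,p) and 0.5 kcal/mol at ωB97M-V/def2-TZVP. Taking each shift in turn, going from B3LYP-D3(BJ)/def2-SVP to B3LYP/6-31G(d)//B3LYP-D3(BJ)/def2-SVP, in electronic energy in the gas phase, moves the barrier, counted from the complex of the two partners, by 0.4 kcal/mol, which counts as about the same. Next, going from B3LYP-D3(BJ)/def2-SVP to M06-2X/6-31G(d)//B3LYP-D3(BJ)/def2-SVP, in electronic energy in the gas phase, moves the barrier, counted from the complex of the two partners, by 0.2 kcal/mol, which counts as about the same. Finally, going from B3LYP-D3(BJ)/def2-SVP to ωB97X-D/6-311+G(d,p)//B3LYP-D3(BJ)/def2-SVP, in electronic energy in the gas phase, moves the barrier, counted from the complex of the two partners, by 0.2 kcal/mol, which counts as about the same.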